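Read the two reactants as drawn. The methyl member is `C[C-:3]=[N+:9]=[C:4](C)[CH2:2][CH3:1]` and the hydroxy member is `C[C-:3]=[N+:9]=[C:4](O)[CH2:2][CH3:1]`. Each has a formally negative carbon, C3, double-bonded to a formally positive nitrogen, N9, which is double-bonded in turn to C4. C4 carries an ethyl chain made of C2 and the terminal methyl carbon C1. In the products, `C[C:3](=[N:9][C:4](C)=[CH2:2])[CH3:1]` and `C[C:3](=[N:9][C:4](O)=[CH2:2])[CH3:1]`, the formal charges are gone. The bond C1-C2 breaks and the bond C1-C3 forms. The bond C4-C2 rises to a double bond, and C4-N9 drops to a single bond. The reacting atoms C1, C2, C4, N9 and C3 make a ring of five at the saddle point.

The one group that varies sits on C4. C4 has the same bonding partners in reactant and product. It is the direct neighbour of C2, which gives up the methyl carbon, and of the positive nitrogen.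

What would a chemist make of this from the drawings alone? The forecaster reasoned that the hydroxy oxygen would feed its lone pair through C4 toward the positive nitrogen and would stabilise the reactant. It expected negative character to build on C2 at the transition state and to be repelled by the oxygen lone pairs. It also thought that the oxygen would have less positive charge to support there. The methyl group on C4 was thought to help reactant and transition state about equally. The forecaster concluded that the methyl member should have the lower barrier, with a moderate gap.

For the energies a convention is needed: unless something else is named, an energy here is an electronic energy at B3LYP-D3/TZVP in the gas phase, and a barrier is counted from the reactant as the data set optimised it on its own. The energies are the RGD1 data set's own, at B3LYP-D3/TZVP; the set assigned each saddle point to its reaction with a trained classifier and reports no path followed from any of them at a DFT level; bond orders and charges are ours, at B3LYP-D3(BJ)/def2-SVP on the data set's geometries.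

The calculation gives the two barriers side by side: the barrier in electronic energy at B3LYP-D3/TZVP in the gas phase (above the reactant as the data set optimised it on its own) of the hydroxy member lies 1.2 kcal/mol below that of the methyl member. On the ranking of the two barriers: the blind forecast that the methyl member would have the lower barrier does not hold: the barrier in electronic energy at B3LYP-D3/TZVP in the gas phase (above the reactant as the data set optimised it on its own) for the hydroxy member, 56.8 kcal/mol, is lower than that for the methyl member, 58.0 kcal/mol. On the size of the gap: the blind forecast of 3.0 kcal/mol for the gap by which the methyl member would lie below the other, both barriers taken in electronic energy at B3LYP-D3/TZVP in the gas phase (above the reactant as the data set optimised it on its own), came out 4.2 kcal/mol too large.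

Now the two saddle points. A word on terms: by bond order is meant the Wiberg bond order in the IAO basis, by charge the IAO charge, at B3LYP-D3(BJ)/def2-SVP on the data set's geometries. On the two bonds to the methyl carbon, the calculation finds that the two members are about the same in the share of its change in bond order that C1-C3 has made and the share of its change in bond order that C1-C2 has made, all at the transition state. On where the saddle point sits, the transition state is central in both members.

The charges come next, and C2 is the reacting atom beside the varied group. The calculation finds that the charge on C2 at the transition state of the methyl member, -0.26 e, is more positive than that at the transition state of the hydroxy member, -0.31 e. For the shifting methyl carbon, the charge on C1 at the transition state of the hydroxy member, -0.43 e, is more positive than that at the transition state of the methyl member, -0.46 e. For the receiving carbon, the charge on C3 at the transition state of the hydroxy member, 0.04 e, is more negative than that at the transition state of the methyl member, 0.07 e.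

For the energy between the two sides of the step, the calculation finds that the reaction energy in electronic energy at B3LYP-D3/TZVP in the gas phase (between the molecules of the two sides, each as the data set optimised it on its own) for the methyl member, -27.6 kcal/mol, is higher than that for the hydroxy member, -29.0 kcal/mol.

Which charge at the transition state goes with the barrier in this pair?

In this pair the lower barrier in electronic energy at B3LYP-D3/TZVP in the gas phase goes with the more negative charge on C2 at the transition state.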